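Which bonds have to be made and broken in the step `C[O:3][C:9]1(O)C[O:7][CH2:8]1>>C[O:3][CH2:8][C@:9]1(O)C[O:7]1`, and what does its barrier say for a further step of the same kind? What changes in this step is this: two carbon-oxygen bonds form and two carbon-oxygen bonds break; the class of this step holds steps that start from one molecule, taken from two public data sets and computed anew, that share one pattern of such changes with it. Of a structure only the changing bonds, and which of them have an atom in common, decide on membership; 9 non-hydrogen atoms is the largest member's size. C9-O7 forms and C8-O3 forms; C9-O3 breaks and C8-O7 breaks. The reactant is a single molecule built on a four-membered ring of C9, C8, O7 and one unlabelled methylene carbon. In that ring O7 is an ether oxygen, bonded to C8 and to the unlabelled methylene carbon, and C8 is a methylene carbon. C9 is a ring carbon with four bonds to non-hydrogen atoms: to C8, to the unlabelled methylene carbon, to a hydroxy group and to O3. O3 is the oxygen of a methoxy group, and its methyl carbon carries no label. No atom of the molecule carries a formal charge as drawn. At the saddle point the reacting atoms C9, O7, C8 and O3 form a ring of four atoms. New in the product is a three-membered ring of C9, O7 and the unlabelled methylene carbon; C9, drawn with a defined configuration, now bears the hydroxy group and C8, and C8 stands outside the ring as a methylene carbon bearing the methoxy oxygen O3. One level throughout, B3LYP-D3(BJ)/def2-SVP, gas phase, geometries and harmonic frequencies included; in this class one molecule passes through the saddle point; each barrier is taken from the minimum at the reactant end of the path. Vibrations keep half a quantum each even at absolute zero: the zero-point energy; its change on the way to the saddle point goes into the barrier. In electronic energy the barrier is 79.4 kcal/mol, with zero-point energy 75.9 kcal/mol: this step's correction comes to -3.5 kcal/mol. In the 127 steps counted for this class the median correction is -3.4 kcal/mol, four in five from -4.2 kcal/mol to -2.8 kcal/mol; this step's correction lies inside that range. With only the electronic barrier of a further step in hand: take off 3.4 kcal/mol, keep 0.8 kcal/mol as margin; at least four of five counted steps lay inside. Here: 79.4 kcal/mol less 3.4 kcal/mol leaves 76.0 kcal/mol, against 75.9 kcal/mol computed: 0.1 kcal/mol apart, inside the margin.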